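`Fc1cccc([CH:2]=[O+:5][BH3-:1])c1`

Starting at the reacting atoms: C2 is an aldehyde carbon carrying one hydrogen and an aryl ring with a fluorine meta to it, O5 is double-bonded to C2, and B1 sits on O5 with three hydrogens, H1 among them: `Fc1cccc([CH:2]=[O+:5][BH3-:1])c1>>Fc1cccc([CH2:2][O:5][BH2:1])c1`. As drawn, from left to right, this step is a hydride shift from boron to carbon in the Lewis adduct of a borane and a carbonyl compound. In the reactant the drawing puts a formal plus charge on O5 and a formal minus charge on B1. C2 and B1 are both bonded to O5, and H1 passes between these two atoms. H1-C2 forms and B1-H1 breaks. C2-O5 drops to a single bond. On the product side, C2 is a benzylic methylene carbon: its two hydrogens are H1 and the one it already carried, and its other partners are the aryl ring and O5. B1 now has two hydrogens and O5 as its three partners, which leaves it three-coordinate. The drawing of the product has no formal charge on any atom. Every structure stays as optimised in the gas phase; a solvent model changes the energy alone; every barrier is taken from the reactant at its lowest located minimum; all barriers rest on electronic energies from B3LYP-D3(BJ)/def2-SVP. This step's barrier is 18.8 kcal/mol in a conductor-like polarizable continuum model of acetonitrile and 19.3 kcal/mol in the SMD (solvation model based on density) continuum model of acetonitrile; the shift with the change of model is +0.5 kcal/mol. Across the 257 steps counted in this class, the median shift of the barrier is +0.6 kcal/mol; eight of ten lie between +0.3 kcal/mol and +0.8 kcal/mol; this step, itself counted, lies within that span. If a further step of this class is in question, to get the barrier in the SMD model of acetonitrile, add 0.6 kcal/mol to the one in the conductor-like model of acetonitrile, the margin being 0.3 kcal/mol (so far does the span reach from its median); the margin tells how well the one model's barrier can stand in for the other's, nothing on either model's accuracy. Carried out on this step, the rule gives 18.8 kcal/mol plus 0.6 kcal/mol, that is 19.4 kcal/mol, while the SMD model of acetonitrile gives 19.3 kcal/mol, a distance of 0.1 kcal/mol, inside the margin; with nothing added the gap would be 0.5 kcal/mol.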